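Student: In this rearrangement, which of the bonds gives way at the start, and where on the path does the top of the barrier lie?

Tutor: Let us begin at the reactant end, with every bond still as drawn. The reactant is `C[C@:7]1([N+:1]([O-:2])=[CH2:4])[N:8]=[C:3]1N`. It holds a ring of three atoms, C7, N8 and C3. C3 carries an amino group and is drawn with a double bond to N8. C7 carries a methyl group and the nitrogen N1. N1 bears a formal positive charge, is double-bonded to the methylene carbon C4, and holds the oxygen O2, which bears the formal negative charge. The product is `C/[C:7](=[N:8]/[C:3](N)=[O:2])[N:1]=[CH2:4]`, an open chain. Read the two drawings side by side. O2 has left N1 and now sits on C3 as a carbonyl oxygen, so N1-O2 breaks and C3-O2 forms. The small ring is gone, and the bond that is lost from it is C3-C7. In the chain, C3-N8 drops to a single bond and C7-N8 rises to a double bond. The atoms that trade partners are O2, N1, C7 and C3, and at the transition state these reacting atoms form a ring of four atoms.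

That leaves your question in three parts. How high is the barrier? Where on the path does the transition state lie? Do the ring bond and the two bonds to oxygen change at once, or one after the other?

Two conventions are needed before we walk. For the energies, the level is B3LYP-D3(BJ)/def2-SVP in the gas phase and the energies are given in electronic energy, unless something else is named; a barrier is counted from the minimum at the reactant end of the path. For the bonding, bond orders are Wiberg bond orders in the IAO basis and charges are IAO charges.

Now follow the path. The thing to look at on the way up is the ring bond next to the two bonds of O2. In the calculation, at 24% of the stretch of the path in which the bonds change the electronic energy at B3LYP-D3(BJ)/def2-SVP in the gas phase is 40.8 kcal/mol above the minimum at the reactant end of the path, with C3-O2 at 1.93 Å (bond order 0.30), N1-O2 at 1.32 Å (1.13), C3-C7 at 1.79 Å (0.47).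

Where is the summit? The computed path answers that the transition state comes at 29% of the stretch of the path in which the bonds change. Judged against the whole course of the bond changes, judged by how far the bond changes have come, the transition state is early.

Beyond the top, keep your eye on the same three bonds, and ask what still ties C3 to C7 and which neighbour holds O2. There, at 51% of the stretch of the path in which the bonds change the electronic energy at B3LYP-D3(BJ)/def2-SVP in the gas phase is 20.1 kcal/mol above the minimum at the reactant end of the path, with C3-O2 at 1.62 Å (bond order 0.77), N1-O2 at 1.39 Å (0.96), C3-C7 at 2.03 Å (0.05).

With those two snapshots in hand, you can take up the matter of sequence. For the ring bond and the new bond to oxygen, along the path C3-C7 changes before C3-O2. For the ring bond and the old bond to oxygen, along the path N1-O2 lags behind C3-C7. You may also ask whether the path pauses anywhere between these events; in the calculation, the path runs in one stage.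

What remains is the height of the climb. The path itself has a barrier in electronic energy above the minimum at the reactant end of the path at B3LYP-D3(BJ)/def2-SVP in the gas phase that comes to 41.8 kcal/mol. A second energy evaluation on the same geometries yields a barrier in electronic energy above the minimum at the reactant end of the path at ωB97M-V/def2-TZVP//B3LYP-D3(BJ)/def2-SVP in the gas phase that comes to 45.3 kcal/mol.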